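Question: for the reaction `COC(=O)CC[S:7]C.C[CH2:4][Cl:9]>>COC(=O)CC[S@+:7](C)[CH2:4]C.[Cl-:9]`, where on its path does the transition state lie, and how high is the barrier?

The bond to be made is S7-C4, and the bond to be broken is C4-Cl9. S7 and C4 stand in different molecules on the left of the arrow, so the new bond joins the two partners. Now read the structures as drawn. In `COC(=O)CC[S:7]C` the sulfur atom S7 carries two carbon groups: a methyl group, and a chain of two methylene carbons that ends in a methyl ester group. S7 is neutral here. In `C[CH2:4][Cl:9]` the methylene carbon C4 carries a methyl group, two hydrogens and the chlorine atom Cl9. C4 is the atom that changes partners: it is bonded to Cl9 on the left of the arrow and to S7 on the right.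

On the right, `COC(=O)CC[S@+:7](C)[CH2:4]C` has S7 bonded to three carbon atoms: those of the methyl group, the chain with the ester group, and the ethyl group attached through C4. S7 carries a positive formal charge there. Cl9 stands alone as `[Cl-:9]`, with a negative formal charge. The ester group keeps all its bonds as drawn, and the charges on the right of the arrow balance each other.

As drawn, from left to right, this step is a bimolecular alkylation of a sulfide by an alkyl halide to a sulfonium salt.

The path now runs from the reactant end to the product end. Along the path the bonds change in one stage. Unless something else is named, an energy here is an electronic energy at B3LYP-D3(BJ)/ma-def2-SVP (with p functions on hydrogen) in a conductor-like polarizable continuum model of acetonitrile, and a barrier is counted from the complex of the two partners; the geometries were optimised in that medium too. The charges are IAO charges and the bond orders are of Wiberg's kind, in the IAO basis.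

The atoms to watch are S7, C4 and Cl9. At 4% of the stretch of the path in which the bonds change the electronic energy at B3LYP-D3(BJ)/ma-def2-SVP (with p functions on hydrogen) in a conductor-like polarizable continuum model of acetonitrile is 6.9 kcal/mol above the complex of the two partners, with S7-C4 at 2.94 Å (bond order 0.05), C4-Cl9 at 1.97 Å (0.85).

Where does the transition state lie? The transition state comes at 47% of the stretch of the path in which the bonds change. Judged by how far the bond changes have come at the transition state, 48% on average (under 40% early, over 60% late), the transition state is central; the per cent of the stretch says where it lies on the way, which is another measure.

How high is the barrier? For the climb to the transition state the calculation finds a barrier in electronic energy above the complex of the two partners at B3LYP-D3(BJ)/ma-def2-SVP (with p functions on hydrogen) in a conductor-like polarizable continuum model of acetonitrile that comes to 17.3 kcal/mol. Right beside it stands a barrier in electronic energy above the complex of the two partners at ωB97M-V/def2-TZVP//B3LYP-D3(BJ)/ma-def2-SVP (with p functions on hydrogen) in a conductor-like polarizable continuum model of acetonitrile that comes to 25.1 kcal/mol.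

Then return to S7-C4 and C4-Cl9. At 100% of the stretch of the path in which the bonds change the electronic energy at B3LYP-D3(BJ)/ma-def2-SVP (with p functions on hydrogen) in a conductor-like polarizable continuum model of acetonitrile is 1.5 kcal/mol above the complex of the two partners, with S7-C4 at 1.97 Å (bond order 0.89), C4-Cl9 at 2.94 Å (0.04). At 100% of that stretch the path is not yet at its end: the energy there lies 9.8 kcal/mol above the minimum at the product end of the path. The calculation gives a -8.3 kcal/mol reaction energy in electronic energy between the minima at the two ends of the path at B3LYP-D3(BJ)/ma-def2-SVP (with p functions on hydrogen) in a conductor-like polarizable continuum model of acetonitrile.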